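The reaction is `[H]/N=[C:8]([OH:7])/[CH:5]=[C:9](\C)N>>C[C:9](N)([OH:7])[CH:5]=[C:8]=N`. In the reactant `[H]/N=[C:8]([OH:7])/[CH:5]=[C:9](\C)N`, C8 carries the hydroxyl oxygen O7 and a doubly bonded imine nitrogen. C8 is joined to C5, a carbon with one hydrogen, and C5 is doubly bonded to C9. C9 bears a methyl group and an amino group.

Which bonds must change? The hydroxyl group moves from one end of the three-carbon chain to the other. C9-O7 forms. C8-O7 breaks. As drawn, C9-C5 drops to a single bond and C8-C5 rises to a double bond. In the product `C[C:9](N)([OH:7])[CH:5]=[C:8]=N`, C9 is a saturated carbon holding methyl, amino and hydroxyl groups, and C8 has a double bond on each side. The reacting atoms O7, C8, C5 and C9 make up a ring of four atoms at the transition state.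

What would one expect from the structures alone? The forecaster reasoned that the oxygen would have to bridge both carbons while weakly bound to each, and that the pi system would have to reorganize at once. It reasoned that the product would give up the conjugation of the reactant, so the step should cost energy. From both points the forecaster concluded that the barrier would be high and that the transition state would be late.

On the sequence, the forecaster expected the bond at C8 to stretch ahead of the new bond. The forecaster argued that the imine nitrogen could stabilize positive character at C8, and that the amino group could push electrons through the chain. Only then, it thought, would C9 pick up the oxygen. The forecaster held that the bridging ring would allow no resting point, so the path should run in one stage.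

Two conventions come before the numbers: barriers are counted from the minimum at the reactant end of the path; unless something else is named they are given in electronic energy, in the gas phase, at B3LYP-D3(BJ)/def2-SVP. Further, bond orders are Wiberg bond orders in the IAO basis.

Where does the oxygen stand on the way up? The thing to look at is its distance to each of the two carbons. 25% into the stretch of the path in which the bonds change, the electronic energy at B3LYP-D3(BJ)/def2-SVP in the gas phase stands at 44.6 kcal/mol above the minimum at the reactant end of the path; C9-O7 is 2.19 Å long (bond order 0.11), C8-O7 is 1.52 Å long (0.83).

How high is the top? The calculation gives a 57.9 kcal/mol barrier in electronic energy above the minimum at the reactant end of the path at B3LYP-D3(BJ)/def2-SVP in the gas phase. On the same geometries the second method gives a 57.9 kcal/mol barrier in electronic energy above the minimum at the reactant end of the path at ωB97M-V/def2-TZVP//B3LYP-D3(BJ)/def2-SVP in the gas phase. On the height, the blind forecast of 48.0 kcal/mol for the barrier in electronic energy above the minimum at the reactant end of the path at B3LYP-D3(BJ)/def2-SVP in the gas phase came out 9.9 kcal/mol too low.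

Where on the path does that top lie? On this question, the blind forecast that the transition state would be late does not hold: judged by how far the bond changes have come, the transition state is central.

Do the two bonds to oxygen change one after the other? C8-O7 is half changed at 50% of the stretch of the path in which the bonds change, and C9-O7 is half changed at 57% of that stretch. On the sequence, the blind forecast that C8-O7 would change before C9-O7 along the path has the numbers leaning its way: they put C8-O7 ahead, though not by enough on every measure for a firm call.

Does the path pause anywhere? On its shape, the forecast that the path would run in one stage holds: the path runs in one stage.

What remains is the product end, where the same two distances from O7 are the thing to look at again. 99% into the stretch of the path in which the bonds change, the electronic energy at B3LYP-D3(BJ)/def2-SVP in the gas phase stands at 30.7 kcal/mol above the minimum at the reactant end of the path; C9-O7 is 1.49 Å long (bond order 0.86), C8-O7 is 2.31 Å long (0.04).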